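A: Start with `[CH2:7]=[C:1](/[CH:3]=[CH:10]\[CH:9]=[CH:2]/[CH3:5])c1ccc(Br)cc1` as drawn. C1 carries the bromophenyl ring and the methylene end C7, and it is joined to C3. From C3 the chain runs through C10 and C9 to C2, with double bonds at C10-C3 and C2-C9. C2 bears the methyl carbon C5, and H5 is one of the hydrogens on that methyl group.

B: So the methyl group sits at one end of the conjugated chain, and the aryl-bearing carbon sits at the other. Which atoms can take H5?

A: Two are on offer here. In the one-five hydrogen shift to Z-alkene, `C=C(c1ccc(Br)cc1)/[CH:3]=[CH:10]\[CH:9]=[CH:2]/[CH3:5]>>C=C(c1ccc(Br)cc1)[CH2:3]/[CH:10]=[CH:9]\[CH:2]=[CH2:5]`, H5 moves from C5 to C3. H5-C5 breaks and H5-C3 forms. C5-C2 and C9-C10 rise to double bonds, while C2-C9 and C10-C3 drop to single bonds. The product `[CH2:5]=[CH:2]/[CH:9]=[CH:10]\[CH2:3]C(=C)c1ccc(Br)cc1` has C3 as a saturated carbon between C1 and C10, and the methylene end on C1 stays as drawn.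

B: And the other path?

A: The one-seven hydrogen shift to EZ-alkenes, `Brc1ccc([C:1](=[CH2:7])/[CH:3]=[CH:10]\[CH:9]=[CH:2]/[CH3:5])cc1>>Brc1ccc(/[C:1]([CH3:7])=[CH:3]/[CH:10]=[CH:9]\[CH:2]=[CH2:5])cc1`, takes H5 from C5 to the methylene end C7. H5-C5 breaks and H5-C7 forms. C5-C2, C9-C10 and C3-C1 rise to double bonds, while C2-C9, C10-C3 and C1-C7 drop to single bonds. In the product `[CH2:5]=[CH:2]/[CH:9]=[CH:10]\[CH:3]=[C:1](/[CH3:7])c1ccc(Br)cc1`, C7 is a methyl carbon on C1, and C1 still carries the bromophenyl ring.

B: Both paths break the same bond and differ in where the hydrogen lands. What did a blind forecaster make of that from the structures alone?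

A: The forecaster reasoned that the one-five shift would have to pass through a compressed arrangement of the chain. It reasoned that the hydrogen on C3 would cut the conjugation and isolate the bromophenyl ring from the remaining diene. The forecaster pictured the chain of the one-seven shift coiling so that H5 could reach C7 from the opposite face. It expected that the one-seven product would keep full conjugation with the aryl ring. The forecaster expected that the one-seven path would have the lower barrier. It also guessed the size of the gap between the two barriers. Unless something else is named, an energy here is an electronic energy at ωB97M-V/def2-TZVP on geometries from B3LYP-D3(BJ)/def2-SVP in the gas phase, and a barrier is counted from the reactant at its lowest located minimum. On the barriers, the blind forecast that the one-seven hydrogen shift to EZ-alkenes path would have the lower barrier holds: the barrier in electronic energy above the reactant at its lowest located minimum at ωB97M-V/def2-TZVP//B3LYP-D3(BJ)/def2-SVP in the gas phase on the one-seven hydrogen shift to EZ-alkenes path, 25.5 kcal/mol, is lower than that on the one-five hydrogen shift to Z-alkene path, 39.9 kcal/mol. The blind forecast of 9.0 kcal/mol for the gap by which the one-seven hydrogen shift to EZ-alkenes path would lie below the other, both barriers taken in electronic energy above the reactant at its lowest located minimum at ωB97M-V/def2-TZVP//B3LYP-D3(BJ)/def2-SVP in the gas phase, came out 5.4 kcal/mol too small.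

B: How far has the hydrogen moved at the first transition state?

A: By bond order is meant the Wiberg bond order in the IAO basis, at B3LYP-D3(BJ)/def2-SVP. H5-C3 has covered 47% of the way to its product bond order at the transition state of the one-five hydrogen shift to Z-alkene path, and at the transition state of the one-five hydrogen shift to Z-alkene path, H5-C5 and H5-C3 are about equally far along.

B: And on the other path, where the hydrogen lands on the methylene end?

A: H5-C7 has covered 48% of the way to its product bond order at the transition state of the one-seven hydrogen shift to EZ-alkenes path. H5-C5 and H5-C7 are about equally far along at the transition state of the one-seven hydrogen shift to EZ-alkenes path. Placed along their paths, the transition state is central in both paths.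

B: Do the two saddle points differ in how the bond changes are shared out?

A: The two paths are about the same in the mean share of their change in bond order that the two forming and breaking bonds have made, the share of its change in bond order that H5-C5 has made and the synchronicity, all at the transition state.

B: What is the verdict on the two paths, then?

A: The one-seven hydrogen shift to EZ-alkenes path is favoured over the one-five hydrogen shift to Z-alkene path, of the paths computed, and the barrier in electronic energy above the reactant at its lowest located minimum at ωB97M-V/def2-TZVP//B3LYP-D3(BJ)/def2-SVP in the gas phase of the one-seven hydrogen shift to EZ-alkenes path lies 14.4 kcal/mol below that of the one-five hydrogen shift to Z-alkene path.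

B: What about the two products, each measured against the common reactant?

A: Set side by side, the reaction energy in electronic energy between the separate, relaxed molecules of the two sides at ωB97M-V/def2-TZVP//B3LYP-D3(BJ)/def2-SVP in the gas phase on the one-seven hydrogen shift to EZ-alkenes path, -2.3 kcal/mol, is lower than that on the one-five hydrogen shift to Z-alkene path, 2.4 kcal/mol.

B: And a second set of barriers for comparison?

A: The barrier in electronic energy above the reactant at its lowest located minimum at B3LYP-D3(BJ)/def2-SVP in the gas phase on the one-seven hydrogen shift to EZ-alkenes path, 18.8 kcal/mol, is lower than that on the one-five hydrogen shift to Z-alkene path, 37.9 kcal/mol.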